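`CC(=O)[N-:2]/[N+:8](C)=[N:1]/C.C[Se][CH:9]=[CH2:4]>>C[Se][C@@H:9]1[N:2](C(C)=O)[N:8](C)[N:1](C)[CH2:4]1`

`C/[N:1]=[N+:8](\C)[N-:2]C(=O)C(F)(F)F.C[Se][CH:9]=[CH2:4]>>C[Se][C@H:9]1[N:2](C(=O)C(F)(F)F)[N:8](C)[N:1](C)[CH2:4]1`

Taken from left to right as drawn, the one reaction is a 1,3-dipolar cycloaddition of an azimine to an alkene and so is the other.

Both reactions start from the same alkene and the same three-nitrogen chain, and the same bonds change in each. In the acetyl member and the trifluoroacetyl member alike, the left-hand side holds two molecules. One is the azimine, a chain of N1, N8 and N2: N1 carries a methyl group and is double-bonded to N8, N8 carries a methyl group and a formal positive charge, and N2 carries a formal negative charge and an acyl group. The other is the alkene, with the methylseleno group on C9 and C4 as its methylene end. The right-hand side holds one molecule, a five-membered ring of N1, N8, N2, C9 and C4.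

The bonds N1-C4 and N2-C9 stand on the right-hand side alone; both are new. N1-N8 drops to a single bond, C4-C9 drops to a single bond, and the formal charges on N8 and N2 are gone.

The one group that is changed is the acyl group on N2: acetyl in the acetyl member, trifluoroacetyl in the trifluoroacetyl member, on both sides of each reaction. Its carbonyl carbon is bonded directly to N2, an atom whose bonds change. The change itself lies on the next carbon out, which bears three hydrogen atoms in the acetyl member and three fluorine atoms in the trifluoroacetyl member, each three bonds from N2.

The four numbers rest on the structures optimised at B3LYP-D3(BJ)/def2-SVP, on which the harmonic frequencies are computed at the same level; the reaction energies compared come from the single level B3LYP-D3(BJ)/def2-SVP, for the gas phase; one definition serves both members: right-hand side less left-hand side, taken between the separate, relaxed molecules of the two sides; lower means more negative or less positive, and a lower member is named only where the two differ by more than 1.0 kcal/mol; free energy is meant at 298.15 K, with each molecule as an ideal gas at 1 atm; a product that is one molecule has less free motion than the two reactants had, and only the free energy counts that loss of entropy.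

The acetyl member's reaction energy in electronic energy amounts to -45.3 kcal/mol, the trifluoroacetyl member's to -49.6 kcal/mol, so that the trifluoroacetyl member lies 4.3 kcal/mol lower.

The reaction energies in free energy are -26.7 kcal/mol (the acetyl member) and -30.3 kcal/mol (the trifluoroacetyl member); the difference comes to 3.6 kcal/mol, and the lower value belongs to the trifluoroacetyl member.

On paper, the trifluoroacetyl member's reaction forwards and the acetyl member's backwards add up to an exchange, whose energy is the trifluoroacetyl member's reaction energy less the acetyl member's.

Between electronic energy and free energy the shifts in reaction energy are +18.6 kcal/mol for the acetyl member, +19.3 kcal/mol for the trifluoroacetyl member; that takes the difference from -4.3 kcal/mol to -3.6 kcal/mol: a change of 0.7 kcal/mol.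

Within the class (289 counted pairs from 214 reactions), a reaction energy shifts by 19.2 kcal/mol in the median, a difference by 0.6 kcal/mol (sizes only); eight in ten differences change by 1.0 kcal/mol at most; a lower member can be named in electronic energy in 224 pairs: in free energy the same member is lower in 208, the other in none, and the call is too close in 16; that count includes this pair.

In the case of one more pair from this class, the difference in electronic energy serves as the estimate in free energy, to within 1.0 kcal/mol eight times out of ten; of the 224 ranked pairs the ranking survives in 208; for a single reaction energy the median shift is 19.2 kcal/mol, two times the difference's 0.6 kcal/mol or more; whether the harmonic treatment is right in itself, these counts do not say.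

Held against that rule, this pair's difference changes by 0.7 kcal/mol, within the rule's 1.0 kcal/mol; and the trifluoroacetyl member keeps the lower reaction energy from electronic energy to free energy.

How often such an estimate holds was counted on some computed cases of the class; for further cases it may hold less often.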